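The groups on the reacting atoms can be read off the reaction as drawn, `C(OC[C:9]#[CH:7])(=O)C1[C@H](CC(=O)OCC#C)c2cc(ccc2OC=1N)-c1ccn(C)n1.c1cc(ccc1F)C[N:6]=[N+:3]=[N-:4]>>O1C(N)=C([C@@H](c2cc(ccc12)-c1nn(C)cc1)CC(=O)OCC#C)C(=O)OC[c:9]1[cH:7][n:6]([n:3][n:4]1)Cc1ccc(F)cc1`. C7 is the terminal carbon of the alkyne and bears one hydrogen. C9, its neighbour, bears a methylene group, and this methylene group is joined to the oxygen of an ester. The carbonyl carbon of that ester sits on a ring carbon of a double bond, and the other carbon of this double bond carries an amino group and the ring oxygen. A second terminal alkyne, in the ester of the side chain on the saturated ring carbon, is drawn unchanged on both sides. In the fluorobenzyl azide, N6 carries the methylene group of the fluorobenzyl unit, N3 is the central nitrogen with a formal positive charge, and N4 is the terminal nitrogen with a formal negative charge. Read left to right, the step is a cycloaddition of an azide to a terminal alkyne that gives the 1,4-triazole. Each carbon of the alkyne meets one nitrogen of the azide: C7 forms a new bond to N6, and C9 forms a new bond to N4. N3 stands between these two nitrogens and gains no new partner. The product bears a five-membered triazole ring on the ester methylene group.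

Two questions are open. How long are the forming bonds at the saddle point, and which of them is the shorter? How far have the bonds within the alkyne and the azide changed there? A neural network potential named OrbMol v2 yielded energies and coordinates. The potential aims to copy ωB97M-V/def2-TZVPD. Energies and geometries both carry a correction from a small network trained on similar steps at the potential's target DFT level.

C7-N6 at the saddle point, 2.11 Å, is shorter than C9-N4, 2.15 Å. The finished ring has a C7-N6 distance of 1.35 Å in the path's last minimum and C9-N4 at 1.36 Å at the end of the path. As for how far each bond has changed, charges and Wiberg bond orders are those of GFN2-xTB. The forming bonds show a bond order of 0.28 for C7-N6 at the saddle and a bond order of 0.28 for C9-N4. Within the alkyne and the azide, the saddle point has a bond order of 2.58 for C9-C7, a bond order of 1.45 for N6-N3 and a bond order of 2.10 for N3-N4.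

What is the barrier, and what energy separates the two sides of the reaction? In what follows, gas-phase electronic energy is meant, measured from the complex of both partners. The step faces a 24.0 kcal/mol barrier. The reaction as a whole comes with a -71.5 kcal/mol reaction energy, between the path's two minima. The barrier counts from a single arrangement and conformer of the partners, and a lower one is not ruled out.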